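In `C=[C:7](ON)[CH:2]([OH:5])[OH:4]>>[H]/[O+:5]=[C-:2]\[OH:4].C=[CH:7]ON`, C2 carries two hydroxyl groups, those of O4 and O5, and the hydrogen H2, and its fourth bond runs to C7. C7 is an alkene carbon: a double bond joins it to a methylene end, and its third neighbour is the oxygen of an aminooxy group.

By its class are meant the steps of two public data sets, computed anew, that share its pattern of bonds formed, broken and changed in order between the same elements.

What kind of molecule goes in? It is a single neutral molecule, a geminal diol whose diol carbon C2 stands on the alkene carbon C7. As drawn, C2 has four single bonds, and no atom bears a formal charge. No bond of the aminooxy group or of the methylene end stands among the bonds that change.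

Which bonds change? Two bonds break, both at C2: C2-H2 breaks and C2-C7 breaks. One bond forms, C7-H2, and it joins the hydrogen to the carbon that was the neighbour of C2. C2-O5 rises to a double bond. C2-O4 is drawn as a single bond on both sides of the reaction.

What do the reacting atoms form at the saddle point? C2, C7 and H2 form a ring of three atoms there, and O4 and O5 stand outside that ring.

What is new in the products? One molecule has become two. In `C=[CH:7]ON`, C7 bears the former H2 in the place of C2. In `[H]/[O+:5]=[C-:2]\[OH:4]`, C2 bears the two oxygens alone and has a formal negative charge, while O5 keeps its hydrogen and has a formal positive charge.

Both barriers are electronic energies in the gas phase, counted from the minimum at the reactant end of the path, on geometries from B3LYP-D3(BJ)/def2-SVP.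

The barrier of this step: 72.8 kcal/mol at B3LYP/def2-SVP; 72.8 kcal/mol at B3LYP-D3(BJ)/def2-SVP; the move, 0.0 kcal/mol.

Over 223 steps of the class, computed alike, that change has a median of -0.3 kcal/mol; its middle eight tenths run from -0.6 kcal/mol to +0.2 kcal/mol: this step lies inside that span.

The class's median move, -0.3 kcal/mol, is small: what counts on a next step of this class computed alike is the allowance: the barrier at B3LYP/def2-SVP with the median added came within 0.5 kcal/mol of the barrier at B3LYP-D3(BJ)/def2-SVP in eight of ten or more of these steps.

This step's own sum, 72.5 kcal/mol, misses its barrier at B3LYP-D3(BJ)/def2-SVP by 0.3 kcal/mol: within the allowance; with nothing added the two barriers lie 0.0 kcal/mol apart; this step is one of the 223 steps counted.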